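What can be read off the drawing before any number is asked for? The reactant is `C=C(OC)C(C)=C(O)O`, with labels `C=[C:4]([O:3]C)[C:2](C)=[C:5](O)O`. C4 carries a terminal methylene group and the methoxy oxygen O3. Its neighbour C2 carries a methyl group. C5, on the other side of C2, carries two hydroxyl groups. The product is `C=[C:4]=[C:2](C)[C:5](O)(O)[O:3]C`. In it O3, still bearing its methyl group, sits on C5 beside the two hydroxyl groups, and C4 has become the middle carbon of an allene.

The bookkeeping is short. C5-O3 forms. C4-O3 breaks. C5-C2 drops to a single bond, and C4-C2 rises to a double bond. The reacting atoms C4, C2, C5 and O3 form a ring of four atoms at the transition state.

What would one say with nothing but these drawings? The forecaster reasoned that loss of the methoxy oxygen would leave positive charge that could be passed through C2 to C5. It thought that the two hydroxyl groups on C5 would steady that charge. The forecaster concluded that the oxygen would be pushed off C4 as a leaving group and would settle on C5 only afterwards. It therefore expected a path of two stages over one saddle point, breaking and then making. The forecaster judged that the shift of oxygen across the carbon chain would be difficult, with poor overlap in the bridging geometry, and it expected separated charge to add to the cost. It also assumed that such a process would have its transition state late, close to the product geometry.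

Each of these claims needs a number. Two conventions come beforehand: by bond order is meant the Wiberg bond order in the IAO basis, by charge the IAO charge, and what follows is electronic energy at B3LYP-D3(BJ)/def2-SVP in the gas phase wherever nothing else is named, with each barrier counted from the minimum at the reactant end of the path.

Where does O3 stand, between its two carbons, at a point near the reactant end? 26% into the stretch of the path in which the bonds change, the electronic energy at B3LYP-D3(BJ)/def2-SVP in the gas phase stands at 60.2 kcal/mol above the minimum at the reactant end of the path; C5-O3 is 2.05 Å long (bond order 0.17), C4-O3 is 1.46 Å long (0.88).

The next thing to know is where the top of the path lies. The calculation finds that the transition state comes at 56% of the stretch of the path in which the bonds change. On the position of that saddle point, the blind forecast that the transition state would be late does not hold: judged by how far the bond changes have come, the transition state is central.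

How high is it? The path passes over a barrier in electronic energy above the minimum at the reactant end of the path at B3LYP-D3(BJ)/def2-SVP in the gas phase that comes to 72.9 kcal/mol. A second treatment on the same geometries yields a barrier in electronic energy above the minimum at the reactant end of the path at ωB97M-V/def2-TZVP//B3LYP-D3(BJ)/def2-SVP in the gas phase that comes to 69.9 kcal/mol. As for the height, the blind forecast of 48.0 kcal/mol for the barrier in electronic energy above the minimum at the reactant end of the path at B3LYP-D3(BJ)/def2-SVP in the gas phase came out 24.9 kcal/mol too low.

What do the two bonds to O3 look like on the product side of the top? 75% into the stretch of the path in which the bonds change, the electronic energy at B3LYP-D3(BJ)/def2-SVP in the gas phase stands at 62.0 kcal/mol above the minimum at the reactant end of the path; C5-O3 is 1.60 Å long (bond order 0.72), C4-O3 is 1.95 Å long (0.21).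

Is there a sequence in the two bonds to O3? For the new bond, C5-O3 reaches half of its change at 51% of the stretch of the path in which the bonds change. For the old one, C4-O3 reaches half of its change at 59% of that stretch. Turning to the sequence: the blind forecast that C4-O3 would change before C5-O3 along the path has the numbers leaning against it: they put C5-O3 ahead, though not by enough on every measure for a firm call.

One question remains, that of how many stages the path has. The forecast that the path would run in two stages does not hold: the path has a single stage.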